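The bonds to be made and broken are named by the atom labels of the reaction as drawn: `COC(=O)[CH:7]=[N+:5]=[N-:9].C[C:6](C)=[N:3]C(F)(F)F>>COC(=O)[C@@H:7]1[N:5]=[N:9][N:3](C(F)(F)F)[C:6]1(C)C`. As drawn, from left to right, this step is a 1,3-dipolar cycloaddition of a diazo compound to an imine. Two separate molecules stand on the left. The diazo compound, methyl diazoacetate, contains the chain C7, N5, N9, drawn with double bonds C7-N5 and N5-N9, a formal positive charge on N5 and a formal negative charge on the terminal nitrogen N9. Its carbon end, C7, carries one hydrogen and the methyl ester group. The imine derives from acetone: its double bond C6-N3 joins a carbon bearing two methyl groups to a nitrogen bearing a trifluoromethyl group. One neutral molecule stands on the right, a five-membered ring of three nitrogens and two carbons, running C7, N5, N9, N3, C6. Two bonds form. C7-C6 is a new bond between the carbon end of the diazo chain and the imine carbon. N9-N3 is a new bond between the terminal nitrogen of that chain and the imine nitrogen. C7-N5 drops to a single bond, and C6-N3 drops to a single bond. Neither of these two breaks: what is gone on the right is the second bond of each, along with the formal charges on N5 and N9. N3 becomes a ring nitrogen with its trifluoromethyl group attached, and C6 becomes a ring carbon with four bonds to carbon and nitrogen. C7 is drawn in the product as a stereocentre with one defined configuration. Both reaction energies are taken between the separate, relaxed molecules of the two sides, the reactant side's energy being taken off the product side's; the class is one in which two molecules become one; a single level serves throughout, B3LYP-D3(BJ)/def2-SVP in the gas phase, for geometries and harmonic frequencies too; each species counts as an ideal gas at 1 atm, 298.15 K. A correction of +18.9 kcal/mol leads from this step's reaction energy of -13.6 kcal/mol in electronic energy to 5.3 kcal/mol in free energy. By itself the entropy term is +15.8 kcal/mol: of two molecules' translation and rotation only one molecule's is left in the product; the rest of the correction, +3.1 kcal/mol, is zero-point energy and thermal enthalpy. Leaving the class aside and counting all 22,021 computed steps in which two molecules become one, none larger than 28 non-hydrogen atoms, the median of the corrections is +18.1 kcal/mol and four in five fall between +16.1 kcal/mol and +19.7 kcal/mol; for a step whose class is not counted, that gives: electronic reaction energy plus 18.1 kcal/mol, margin 2.0 kcal/mol. That count is mostly of cycloadditions, though, and a whole class of any kind can lie outside its margin, often at about 15 kcal/mol. Counting this class alone, 68 steps give a median correction of +18.6 kcal/mol, four in five between +17.5 kcal/mol and +19.5 kcal/mol; this step's own correction lies inside that range. For a further step of the class: add 18.6 kcal/mol to its electronic reaction energy to obtain the one in free energy; margin 1.1 kcal/mol, that range's farthest reach from its median; neither margin says how accurate a reaction energy is at this level: each measures the spread of the correction. Here the rule by the count of molecules yields 4.5 kcal/mol and the calculation 5.3 kcal/mol: a gap of 0.8 kcal/mol, inside that rule's margin of 2.0 kcal/mol. By the class's median, -13.6 kcal/mol plus 18.6 kcal/mol, the estimate for this step is 5.0 kcal/mol: a gap of 0.3 kcal/mol to the computed 5.3 kcal/mol, inside the class's margin of 1.1 kcal/mol; the nearer estimate is the class's.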